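`C=C/C=C/[c:3]1o[cH:8][cH:4][cH:5]1.C[N:9]=[O:2]`

Two bonds have to be made, C3-N9 and C8-O2, and none has to be broken outright, in this reaction: `C=C/C=C/[c:3]1o[cH:8][cH:4][cH:5]1.C[N:9]=[O:2]>>C=C/C=C/[C@@:3]12O[C@@H:8]([CH:4]=[CH:5]1)[O:2][N:9]2C`. As drawn, from left to right, this step is a hetero-Diels-Alder reaction of a diene with a heterodienophile.

What are you looking at on the left? A furan: a five-membered ring of one oxygen and the carbons C3, C5, C4 and C8. C3, next to the ring oxygen, carries a butadienyl chain, and C8, on the other side of that oxygen, carries a hydrogen. On the right stands nitrosomethane: N9 bears a methyl group and is double-bonded to O2.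

Which four atoms serve as the diene? The chain on C3 has four carbons of its own, yet the bonds that change lie in the ring. The diene is the run C3, C5, C4, C8, and the chain comes through the step as drawn. The heterodienophile is the N9-O2 double bond. Which end goes where? Nitrogen goes to the carbon with the chain, oxygen to the carbon with the hydrogen.

And the bonds already there? C3-C5 drops to a single bond, C4-C8 drops to a single bond, and C5-C4 rises to a double bond. N9-O2 drops to a single bond. At the saddle point, an exo transition state, the reacting atoms form a ring of six atoms.

What do you get? A bicycle with C3 and C8 as bridgeheads, linked by three bridges: the ring oxygen, the C5-C4 pair and the N9-O2 pair. C3 now bears the ring oxygen, C5, N9 and the chain; C8 bears the ring oxygen, C4, O2 and its hydrogen.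

Gas phase, electronic energies, barriers from the separated molecules; the geometries come from B3LYP-D3(BJ)/def2-SVP. At B3LYP/def2-SVP this step's barrier is 28.0 kcal/mol, at B3LYP-D3(BJ)/def2-SVP 21.1 kcal/mol: a move by -6.9 kcal/mol. Among the 638 steps of its class computed alike the median move is -7.2 kcal/mol; between -8.9 kcal/mol and -6.0 kcal/mol lie eight of ten: this step lies inside that span. The barrier at B3LYP/def2-SVP with the class's median added came within 1.7 kcal/mol of the barrier at B3LYP-D3(BJ)/def2-SVP in eight of ten or more of these steps: allow for as much on a next step of the class. Held against this step: the sum, 20.8 kcal/mol, lies 0.3 kcal/mol from the barrier at B3LYP-D3(BJ)/def2-SVP, 21.1 kcal/mol: inside the allowance.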